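What does it take to get from the left of this drawing to the right: `FC(F)/[C:8](=[O+:1]/[O-:2])[CH:3](F)F>>FC(F)[C:8]([O:1][OH:2])=[C:3](F)F`? The step drawn here, read from left to right, is a 1,4-shift of a hydrogen from the syn alkyl group of a carbonyl oxide to its end oxygen.

Start with the structures. C8 is the central carbon of the carbonyl oxide. It is double-bonded to O1, which carries the formal positive charge, and O1 is bonded to O2, which carries the formal negative charge. C8 also bears two difluoromethyl groups. C3 belongs to one of them and holds two fluorines and H3. On the right, the former H3 sits on O2. Read across, H3-C3 breaks and H3-O2 forms. The drawing asks for more: C3-C8 rises to a double bond and C8-O1 drops to a single bond. What it leaves open is what the saddle point looks like. How long are the two bonds to H3 there? How far has each changed? Is either one ahead?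

One definition is needed for these questions: by bond order is meant the Wiberg bond order in the IAO basis, by charge the IAO charge, at B3LYP-D3(BJ)/def2-SVP.

The optimised saddle structure has 1.31 Å for H3-O2 and 1.39 Å for H3-C3 at the transition state. A length needs its end points beside it. For these two bonds they are H3-C3 at 1.10 Å at the reactant end of the path and H3-O2 at 0.97 Å at the product end of the path. And the electron count in each bond? The calculation finds an H3-C3 bond order of 0.44 at the transition state and an H3-O2 bond order of 0.42. H3-C3 has made 51% of its change in bond order, and H3-O2 has made 49% of its change in bond order. At the transition state, H3-C3 and H3-O2 are about equally far along.

What of the bonds in the carbon and oxygen framework? That structure carries a C3-C8 bond order of 1.24 at the transition state and a C8-O1 bond order of 1.33.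

What happens to the charge on the migrating hydrogen and on its new partner? H3 goes from 0.17 e on H3 at the reactant end of the path to 0.23 e on H3 at the transition state. O2 goes from -0.38 e on O2 at the reactant end of the path to -0.32 e on O2 at the transition state.

Where does this structure lie between the two ends? The saddle point is central. Is there a stop on the way? The path has a single stage.

Only now can the energy be asked for. Here the level is ωB97M-V/def2-TZVP//B3LYP-D3(BJ)/def2-SVP in the gas phase, energies are told in electronic energy and a barrier is measured from the minimum at the reactant end of the path, save where something else is named. How high is the climb? The calculation puts it at a 24.4 kcal/mol barrier in electronic energy above the minimum at the reactant end of the path at ωB97M-V/def2-TZVP//B3LYP-D3(BJ)/def2-SVP in the gas phase. And where does the step end? It ends with a reaction energy that comes to -27.5 kcal/mol in electronic energy between the minima at the two ends of the path at ωB97M-V/def2-TZVP//B3LYP-D3(BJ)/def2-SVP in the gas phase.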